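Which bonds change in the step `Clc1ccc([C:3]([O:2][CH2:5][C:6]#[CH:8])=[CH2:7])cc1>>Clc1ccc([C:3](=[O:2])[CH2:7][CH:8]=[C:6]=[CH2:5])cc1`, and what margin belongs on a further step of its class?

The bond C7-C8 has to be made and the bond O2-C5 has to be broken. The step drawn here, read from left to right, is a propargyl Claisen-type [3,3]-sigmatropic rearrangement to an allene.

The reactant is an enol ether whose oxygen, O2, holds two carbons, C3 and C5. C3 is double-bonded to C7, a methylene end, and also carries a benzene ring with a chlorine para to C3. C5 is a methylene carbon joined to C6, and C6 is triple-bonded to C8, which bears one hydrogen. The product is an aryl ketone carrying an allene. O2 is bound to C3 alone, and C3-O2 rises to a double bond. C7-C3 drops to a single bond, and the new bond C7-C8 links the methylene carbon C7 to the carbon with one hydrogen. C6-C8 is a double bond in the product, where the reactant has a triple bond, and C5-C6 rises to a double bond. C6 is the central carbon of the allene and bears no hydrogen, while C5 is the methylene end of the allene.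

The energies are electronic, in the gas phase; one set of geometries, optimised at B3LYP-D3(BJ)/def2-SVP, serves both levels; a reaction energy is the difference between the reactant and the product, each at its lowest located minimum. From B3LYP/def2-SVP to B3LYP-D3(BJ)/def2-SVP this step's reaction energy goes from -26.9 kcal/mol to -28.3 kcal/mol: the reaction energy shifts by -1.4 kcal/mol. Over 197 counted steps of this class, the same change of level shifts the reaction energy by -1.7 kcal/mol in the median, by -3.2 kcal/mol to -0.1 kcal/mol in eight of ten; among those counted, this step lies inside that span. On a further step of the class, the class's rule gives its reaction energy at B3LYP-D3(BJ)/def2-SVP as the one at B3LYP/def2-SVP less 1.7 kcal/mol; the margin is 1.6 kcal/mol, as far as that span reaches from the median; that margin is on the change of level alone. Worked on this step, -26.9 kcal/mol less 1.7 kcal/mol makes -28.6 kcal/mol; at B3LYP-D3(BJ)/def2-SVP the calculation gives -28.3 kcal/mol, 0.3 kcal/mol away, inside the margin.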